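What has to be made and what has to be broken in this step: `C[S@@:5]([CH2:7][CH:1]=[CH2:3])=[N:2]C(=O)c1ccc(C(F)(F)F)cc1>>C[S:5][N:2](C(=O)c1ccc(C(F)(F)F)cc1)[CH2:3][CH:1]=[CH2:7]`?

C3-N2 has to form and C7-S5 has to break. The step drawn here, read from left to right, is a [2,3] rearrangement of an allyl sulfilimine to an N-allyl sulfenamide. The reactant is built around S5, a sulfur atom drawn with three partners: a methyl group, the methylene carbon C7 of an allyl chain, and N2 through a double bond. That chain runs from C7 to C1, a carbon with one hydrogen, and on to the terminal methylene C3, with C3-C1 as its double bond. N2 carries one further substituent, an acyl group: a carbonyl carbon on a benzene ring that has a trifluoromethyl group para to it. The reactant is drawn with a defined configuration at S5. In the product, N2 is a neutral nitrogen with three single bonds, to S5, to the carbonyl carbon and to C3. S5 has two partners there, the methyl group and N2, and its bond to N2 is drawn single. The allyl chain is attached by its other end: C3 is the methylene carbon on nitrogen, and C7 is the terminal methylene. C1-C7 rises to a double bond and C3-C1 drops to a single bond.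

A barrier is counted from the reactant at its lowest located minimum; every barrier here is an electronic energy at B3LYP-D3(BJ)/def2-SVP; no structure was relaxed in a solvent model: each such model acts on the gas-phase geometries as they are. For this step a barrier of 17.2 kcal/mol in a conductor-like polarizable continuum model of acetonitrile stands beside one of 16.8 kcal/mol in the SMD (solvation model based on density) continuum model of acetonitrile: the change of model shifts the barrier by -0.4 kcal/mol. In the class as counted, 43 steps, the shift of the barrier has -0.7 kcal/mol as its median and -0.8 kcal/mol to -0.4 kcal/mol as the span of eight in ten; this step, itself counted, lies at the upper edge of that span. Where a further step of this class comes in, take 0.7 kcal/mol off its barrier in the conductor-like model of acetonitrile to estimate the one in the SMD model of acetonitrile; the margin on that is 0.3 kcal/mol, the farthest that the span runs from its median; that margin is on the change of model alone. This step's barrier by the rule is 17.2 kcal/mol less 0.7 kcal/mol, which is 16.5 kcal/mol, and the calculation in the SMD model of acetonitrile has 16.8 kcal/mol, and that leaves 0.3 kcal/mol, inside the margin; without the 0.7 kcal/mol of the rule the gap is 0.4 kcal/mol. On the same geometries the more reliable ωB97M-V/def2-TZVP puts this step's gas-phase barrier 10.4 kcal/mol higher than B3LYP-D3(BJ)/def2-SVP does.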